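The forecaster reasoned that this step should be a concerted cheletropic extrusion of sulfur dioxide from a five-membered cyclic sulfone. The reactant is `C[C:3]1=[C:4](c2cccc([N+](=O)[O-])c2)[CH2:8][S:7](=O)(=O)[CH2:9]1`: its ring runs through C3, C4, C8, S7 and C9, with a double bond between C3 and C4, a methyl group on C3, a nitrophenyl group on C4, and two oxygen atoms on S7. Loss of sulfur dioxide breaks C8-S7 and C9-S7; C8-C4 and C3-C9 rise to double bonds and C4-C3 drops to a single bond, which leaves a diene. The forecaster thought that the whole cost would lie in stretching two carbon-sulfur bonds, and it expected the emerging diene conjugation to pay part of that back. Neither C8 nor C9 carries a substituent. The forecaster judged that the methyl and nitrophenyl groups would therefore leave the barrier close to that of the parent ring. The forecaster mistakenly argued that the nitrophenyl ring could delocalise charge or radical character developing at C8 as C8-S7 lengthened, whereas the methyl group on C3 would give weaker help to C9; in fact the nitrophenyl ring sits on C4, the middle carbon of the allyl unit, and such character spreads from C8 to C3, not into that ring. The forecaster expected a slightly asynchronous transition state with C8-S7 a little longer than C9-S7, and it concluded that the geometry would be central.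

The energy comes next. What follows is electronic energy at ωB97M-V/def2-TZVP on geometries from B3LYP-D3(BJ)/def2-SVP in the gas phase wherever nothing else is named, with each barrier counted from the reactant at its lowest located minimum. The climb to the transition state comes out as a 34.7 kcal/mol barrier in electronic energy above the reactant at its lowest located minimum at ωB97M-V/def2-TZVP//B3LYP-D3(BJ)/def2-SVP in the gas phase. The blind forecast of 36.0 kcal/mol for the barrier in electronic energy above the reactant at its lowest located minimum at ωB97M-V/def2-TZVP//B3LYP-D3(BJ)/def2-SVP in the gas phase came out 1.3 kcal/mol too high, which counts as a hit. The two products are the diene `C=C(C)C(=C)c1cccc([N+](=O)[O-])c1` and `O=S=O`; the calculation gives a reaction energy in electronic energy between the separate, relaxed molecules of the two sides at ωB97M-V/def2-TZVP//B3LYP-D3(BJ)/def2-SVP in the gas phase that comes to 18.7 kcal/mol.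

Next come the two breaking bonds. The optimised structures have C8-S7 at 1.83 Å at the reactant end of the path and C8-S7 at 2.41 Å at the transition state. The forecast of 2.40 Å for C8-S7 came out 0.01 Å too short, which counts as a hit. For the other bond the calculation has C9-S7 at 1.83 Å at the reactant end of the path and C9-S7 at 2.17 Å at the transition state. On this bond, the forecast of 2.32 Å for C9-S7 came out 0.15 Å too long, which counts as a hit.

How far the bonding has changed is a question for bond orders and charges. By bond order is meant the Wiberg bond order in the IAO basis, by charge the IAO charge, at B3LYP-D3(BJ)/def2-SVP. The two breaking bonds show a C8-S7 bond order of 0.30 at the transition state and a C9-S7 bond order of 0.43. The three carbon-carbon bonds of the diene unit carry a C8-C4 bond order of 1.40, a C3-C9 bond order of 1.31 and a C4-C3 bond order of 1.42. The sulfur atom has a charge of 1.93 e on S7 at the reactant end of the path and a charge of 1.52 e on S7 at the transition state. Progress along each bond can be read the same way. C8-S7 has covered 60% of the way to its product bond order, and C9-S7 has covered 46% of the way to its product bond order. On average the two breaking bonds stand at 53% of their change in bond order. Along the path the bonds change in one stage. On the look of the transition state, the blind forecast that the transition state would be central holds: this is a central transition state.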